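In `CN(C)C(=O)[C:5]1=[CH:10][C@@H:6]2[CH:4]=[C:8](C)[C@H:7]1[O:1][C:9]2=O`, C7 carries the bridging oxygen O1 and stands between C8, which bears the methyl group, and C5, which bears the dimethylamide group. C6 carries the carbonyl carbon C9 of the same bridge and stands between C4 and C10. C5 and C10 are joined by a double bond, as are C4 and C8. The reaction as drawn is `CN(C)C(=O)[C:5]1=[CH:10][C@@H:6]2[CH:4]=[C:8](C)[C@H:7]1[O:1][C:9]2=O>>CN(C)C(=O)[c:5]1[cH:7][c:8](C)[cH:4][cH:6][cH:10]1.O=[C:9]=[O:1]`. As drawn, from left to right, this step is a retro-Diels-Alder loss of carbon dioxide from the bicyclic adduct of a 2-pyrone and an alkyne. Two bonds break, C6-C9 and C7-O1. C9 and O1 leave as carbon dioxide, and the six-membered carbocycle of C4, C5, C6, C7, C8 and C10 remains as a benzene ring.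

The forecaster pictured one concerted passage with no intermediate. Stretching C7-O1 should place partial positive charge at C7 and spread it allylically, though the forecaster mistakenly had it spread toward C8, the middle carbon of the allyl unit, rather than to the far end, C4. The departing O1 should then take on partial carboxylate character. Stretching C6-C9 would instead build negative character at C6 and an acylium-like C9, which the forecaster thought a less favourable pairing. C7-O1 should therefore lead and C6-C9 should follow. The forecaster reasoned that the strong driving force should shift the transition state forward, but that the bond stretching needed for the new ring should keep it central. It also judged that the pull toward the benzene ring should hold the barrier to a moderate height.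

What follows is electronic energy at B3LYP-D3(BJ)/def2-SVP in the gas phase wherever nothing else is named, with each barrier counted from the minimum at the reactant end of the path. By bond order is meant the Wiberg bond order in the IAO basis. With attention on C6-C9 and C7-O1, 2% into the stretch of the path in which the bonds change, the electronic energy at B3LYP-D3(BJ)/def2-SVP in the gas phase stands at 4.2 kcal/mol above the minimum at the reactant end of the path; C6-C9 is 1.56 Å long (bond order 0.88), C7-O1 is 1.58 Å long (0.82).

Where on this stretch does the transition state lie? The transition state comes at 35% of the stretch of the path in which the bonds change. The blind forecast that the transition state would be central does not hold: judged by how far the bond changes have come at the transition state, 38% on average (under 40% early, over 60% late), the transition state is early; the per cent of the stretch says where it lies on the way, which is another measure.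

How high is the climb to it? The calculation arrives at a barrier of 19.7 kcal/mol in electronic energy above the minimum at the reactant end of the path at ωB97M-V/def2-TZVP//B3LYP-D3(BJ)/def2-SVP in the gas phase. Beside it stands a barrier of 14.8 kcal/mol in electronic energy above the minimum at the reactant end of the path at B3LYP-D3(BJ)/def2-SVP in the gas phase. The blind forecast of 28.0 kcal/mol for the barrier in electronic energy above the minimum at the reactant end of the path at B3LYP-D3(BJ)/def2-SVP in the gas phase was 13.2 kcal/mol too high.

Do the two bonds change together or one after the other? The blind forecast that C7-O1 would change before C6-C9 along the path holds: along the path C7-O1 changes before C6-C9. C7-O1 is further along than C6-C9 at the transition state. C7-O1 is half changed at 35% of the stretch of the path in which the bonds change, and C6-C9 is half changed at 51% of that stretch. On the form of the passage, the blind forecast that the path would run in one stage holds: along the path the bonds change in one stage.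

On C6-C9 and C7-O1 once more, 100% into the stretch of the path in which the bonds change, the electronic energy at B3LYP-D3(BJ)/def2-SVP in the gas phase stands at 25.8 kcal/mol below the minimum at the reactant end of the path; C6-C9 is 2.38 Å long (bond order 0.08), C7-O1 is 2.42 Å long (0.02). At 100% of that stretch the path is not yet at its end: the energy there lies 24.7 kcal/mol above the minimum at the product end of the path. The calculation finds a reaction energy in electronic energy between the minima at the two ends of the path at B3LYP-D3(BJ)/def2-SVP in the gas phase that comes to -50.5 kcal/mol.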